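`COC(OC)[C@@H:2]1[CH2:5][C:4](c2ccccc2)=[N:9]1>>COC(OC)/[CH:2]=[N:9]\[C:4](c1ccccc1)=[CH2:5]`

`c1ccc([C:4]2=[N:9][C@H:2](C3CC3)[CH2:5]2)cc1>>c1ccc([C:4](/[N:9]=[CH:2]\C2CC2)=[CH2:5])cc1`

Taken from left to right as drawn, each of the two reactions is a four-electron ring opening of a 1-azetine.

Both reactions start from a four-membered ring of one nitrogen and three carbons, and both end in an open chain of the same atoms. On the left-hand side, the ring runs from C4, which bears the phenyl group, through a double bond to N9, then to C2, then to the methylene carbon C5 and back to C4. On the right-hand side, the chain runs from the methylene end C5 through C4 and N9 to C2. The ring bond C5-C2 breaks, and no pair of atoms is newly bonded. C5-C4 rises to a double bond, N9-C2 rises to a double bond, and C4-N9 drops to a single bond. The right-hand side thus has two double bonds, joined through C4-N9, where the left-hand side has one.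

The one group that is changed stands directly on C2, an atom whose bonds change. Its neighbours in the ring on the left-hand side are C5 and N9; on the right-hand side, C2 is the end of the chain, double-bonded to N9. In the dimethoxymethyl member, the group is a single carbon bearing two methoxy groups and a hydrogen. In the cyclopropyl member, it is a three-membered carbon ring attached through one of its carbons.

Lower means more negative or less positive, and a lower member is named only where the two differ by more than 1.0 kcal/mol; the structures of reactants and products were optimised once, at B3LYP-D3(BJ)/def2-SVP, and both levels use them; neither the kind of energy nor the medium changes: each number is an electronic reaction energy in the gas phase; either member's reaction energy is a difference between the reactant and the product, each at its lowest located minimum: right-hand side less left-hand side.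

Taken at B3LYP/def2-SVP, the reaction energy is 2.2 kcal/mol in the dimethoxymethyl member's case and -3.3 kcal/mol in the cyclopropyl member's, so that the cyclopropyl member lies 5.5 kcal/mol lower.

The reaction energies at B3LYP-D3(BJ)/def2-SVP are 1.2 kcal/mol (the dimethoxymethyl member) and -4.6 kcal/mol (the cyclopropyl member): a difference of 5.8 kcal/mol, and the cyclopropyl member lies lower.

Subtracting the dimethoxymethyl member's reaction energy from the cyclopropyl member's gives the energy of a formal exchange: the cyclopropyl member's reaction forwards, the dimethoxymethyl member's backwards.

On going from B3LYP/def2-SVP to B3LYP-D3(BJ)/def2-SVP the reaction energy of the dimethoxymethyl member shifts by -1.0 kcal/mol, the one of the cyclopropyl member by -1.3 kcal/mol; that takes the difference from -5.5 kcal/mol to -5.8 kcal/mol: a change of 0.3 kcal/mol.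

Within the class (399 counted pairs from 336 reactions), signs aside, the median is 1.0 kcal/mol for a reaction energy's shift and 0.3 kcal/mol for a difference's change, and 0.7 kcal/mol bounds the change in eight pairs out of ten; for the 312 pairs that can be ranked at B3LYP/def2-SVP, the ranking at B3LYP-D3(BJ)/def2-SVP is the same in 297, reversed in 1 and too close to call in 14; the pairs counted for the class include this pair.

Looking ahead to the next pair of this class, take the difference as it stands at B3LYP/def2-SVP and use that value at B3LYP-D3(BJ)/def2-SVP: eight pairs out of ten stay within 0.7 kcal/mol; the lower member stays the lower in 297 of 312 pairs that can be ranked; one reaction energy alone shifts by 1.0 kcal/mol in the median, at least double the 0.3 kcal/mol of a difference; the 0.7 kcal/mol reflects how the differences scatter, not how accurate either level is.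

The rule, applied to this pair, misses by 0.3 kcal/mol, within the 0.7 kcal/mol allowed; the cyclopropyl member stays the lower member, at B3LYP/def2-SVP and at B3LYP-D3(BJ)/def2-SVP.

How often such an estimate holds was counted on some computed cases of the class; for further cases it may hold less often.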